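`C/[N:1]=[N+:7](\C)[N-:4]C(=O)C(F)(F)F.C1C[CH:8]=[CH:9]O1>>C[N:1]1[N:7](C)[N:4](C(=O)C(F)(F)F)[C@@H:9]2OCC[C@H:8]12`

`C/[N:1]=[N+:7](\C)[N-:4]C1CC1.C1C[CH:8]=[CH:9]O1>>C[N:1]1[N:7](C)[N:4](C2CC2)[C@@H:9]2OCC[C@H:8]12`

Taken from left to right as drawn, the one reaction is a 1,3-dipolar cycloaddition of an azimine to an alkene and so is the other.

The trifluoroacetyl member and the cyclopropyl member start from the same alkene and the same chain of three nitrogens. The alkene is a ring of five atoms, four carbons and one oxygen, with its double bond between C8 and C9; C9 is the carbon bonded to the ring oxygen. In the azimine, N1 carries a methyl group and a double bond to N7, N7 carries a second methyl group and the formal positive charge, and N4 at the other end carries the formal negative charge. Each left-hand side holds two separate molecules. Each right-hand side holds one molecule, with two rings of five atoms that share C8-C9. The new ring runs N1, N7, N4, C9, C8, three nitrogens and two carbons, and the formal charges are gone from the drawing. Reading across, N1-C8 forms and N4-C9 forms. N1-N7 drops to a single bond, and C8-C9 drops to a single bond. The one group that changes sits on N4, an atom whose bonds change, on both sides of the arrow. In the trifluoroacetyl member N4 bears a carbonyl carbon that carries a trifluoromethyl group; in the cyclopropyl member N4 bears a carbon of a three-membered ring. On the right-hand side N4 also carries the new bond to C9, so the group stands next to that carbon.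

The same structures, those optimised in the gas phase, are used in both media; lower means further towards the negative; at 1.0 kcal/mol or less apart, two reaction energies are too close to call; either member's reaction energy is a difference between the separate, relaxed molecules of the two sides: right-hand side less left-hand side; the four reaction energies are electronic energies, computed at B3LYP-D3(BJ)/def2-SVP.

The trifluoroacetyl member has a reaction energy of -43.4 kcal/mol in the gas phase, the cyclopropyl member one of -38.2 kcal/mol: a difference of 5.2 kcal/mol, and the trifluoroacetyl member lies lower.

The trifluoroacetyl member's reaction energy in a conductor-like polarizable continuum model of toluene amounts to -40.7 kcal/mol, the cyclopropyl member's to -36.1 kcal/mol; the difference comes to 4.6 kcal/mol, and the lower value belongs to the trifluoroacetyl member.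

The cyclopropyl member's reaction energy less the trifluoroacetyl member's equals the energy of an exchange on paper, in which the cyclopropyl member's reaction runs forwards and the trifluoroacetyl member's backwards.

On going from the gas phase to the conductor-like model of toluene the reaction energy of the trifluoroacetyl member shifts by +2.7 kcal/mol, the one of the cyclopropyl member by +2.1 kcal/mol; with its sign, the difference is +5.2 kcal/mol before and +4.6 kcal/mol after the change, 0.6 kcal/mol apart.

For 289 pairs from 214 reactions of the class, a pair's difference changes by a median of 0.5 kcal/mol, against 3.3 kcal/mol for a reaction energy alone, both as sizes; in eight pairs out of ten the change is 0.9 kcal/mol or less; of 224 pairs with a lower member in the gas phase, that member is still the lower in the conductor-like model of toluene in 207, the other one in none, and the call is too close in 17; this pair was itself counted.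

Looking ahead to the next pair of this class, the difference in the gas phase is kept as the estimate in the conductor-like model of toluene, with 0.9 kcal/mol either way covering eight cases out of ten; the lower member stays the lower in 207 of 224 pairs that can be ranked; single reaction energies are shifted at least twice as much, 3.3 kcal/mol against 0.5 kcal/mol in the median; the 0.9 kcal/mol reflects how the differences scatter, not how accurate the continuum model is.

For this pair the rule is off by 0.6 kcal/mol, a miss within the 0.9 kcal/mol that covers eight pairs in ten; the ranking is the same both times: the trifluoroacetyl member lies lower in the gas phase and in the conductor-like model of toluene.

How often such an estimate holds was counted on some computed cases of the class; for further cases it may hold less often.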